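`N#C/[CH:9]=[CH:4]/[CH:3]=[CH2:1].C1CC1[CH:6]=[O:2]`

The bonds to be made are C1-C6 and C9-O2, which form in this step; C1-C3, C4-C9 and C6-O2 each drop to a single bond, and C3-C4 rises to a double bond. The whole change is written `N#C/[CH:9]=[CH:4]/[CH:3]=[CH2:1].C1CC1[CH:6]=[O:2]>>N#C[C@H:9]1[CH:4]=[CH:3][CH2:1][C@H:6](C2CC2)[O:2]1`. Every atom of the two reactants reappears in the product.

The diene is `[CH2:1]=[CH:3]/[CH:4]=[CH:9]/C#N`, an open chain of four carbons running C1, C3, C4, C9. C1 is an unsubstituted methylene end. C3 and C4 are the inner carbons of the chain and carry one hydrogen each. C9, at the far end, carries one hydrogen and a cyano group. The other molecule is `[O:2]=[CH:6]C1CC1`, an aldehyde whose carbonyl oxygen is O2 and whose carbonyl carbon is C6; C6 bears one hydrogen and a cyclopropyl group. The cyano group thus sits directly on a reacting carbon of the diene, and the cyclopropyl group directly on the reacting carbon of the aldehyde. Neither group contributes an atom to the bonds that change. At the transition state the reacting atoms form a ring of six atoms, and the path taken is the exo one.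

The product is `N#C[C@H:9]1[CH:4]=[CH:3][CH2:1][C@H:6](C2CC2)[O:2]1`. Its ring has six members, five carbons and one oxygen. Going round from the oxygen, the ring runs O2, C9, C4, C3, C1, C6 and back to O2. C9 stands next to the ring oxygen and keeps the cyano group. C6 stands on the other side of that oxygen and keeps the cyclopropyl group, whose own three-membered ring is intact as drawn. C1 is now a ring methylene between C3 and C6. Both C9 and C6 are drawn as stereocentres, so the two substituents end up on the two carbons that flank O2.

This reaction's class has a card, which rests on 36 reactions of our own computing; each is, as drawn, a hetero-Diels-Alder reaction of a diene with a heterodienophile, and has a path that joins its two ends; all of them are computed here along the path that takes the exo approach, and pair butadiene or a 1-substituted open-chain diene with an aliphatic aldehyde. The level is ωB97M-V/def2-TZVP//B3LYP-D3(BJ)/def2-SVP in the gas phase, the energies are electronic, and a barrier counts from the separated molecules. Eight of ten barriers of the card lie between 21.1 kcal/mol and 30.8 kcal/mol; the median is 27.4 kcal/mol. As an estimate for a member left out, the median of the others has a mean absolute error of 2.8 kcal/mol; for 50% of the members it lies within two kcal/mol. This reaction's own estimate, made without it, is 27.4 kcal/mol. Computed for this reaction itself, the barrier is 32.2 kcal/mol. That lies over the upper end of the span of the card's middle eight tenths. The estimate is 4.8 kcal/mol too low; this miss is larger than the card's mean error, 2.8 kcal/mol. At the saddle point, for C1-C6 eight of ten of the card's reactions have 2.00 Å to 2.19 Å, the card estimates 2.08 Å, and the calculation gives 1.98 Å; for C9-O2 eight of ten of the card's reactions have 1.87 Å to 2.05 Å, the card estimates 1.97 Å, and the calculation gives 2.03 Å. Judged by how far the bond changes have come, the transition state is central.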